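`O=C(C(F)(F)F)/[CH:7]=[CH:4]/[CH2:9][B:8]1OCCO1`

Start with the drawing, the way you would read any substrate. C7 is an alkene carbon that bears a ketone carbonyl, and that carbonyl carries a trifluoromethyl group. C4 is the other alkene carbon, and it is joined to the methylene carbon C9. C9 carries the boron, B8, and B8 carries two oxygens tied together in a ring. The reaction as drawn is `O=C(C(F)(F)F)/[CH:7]=[CH:4]/[CH2:9][B:8]1OCCO1>>O=C(C(F)(F)F)[C@H:7]([CH:4]=[CH2:9])[B:8]1OCCO1`. The step drawn here, read from left to right, is a 1,3-borotropic shift of an allylboron compound. B8-C9 breaks and B8-C7 forms. C4-C7 drops to a single bond and C9-C4 rises to a double bond, so the product has a terminal alkene, and C7 carries the boron, the ketone and the vinyl group.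

The forecaster reasoned that the double bond would lose its conjugation with the ketone in the product. It judged that this loss would outweigh the gain from putting boron on a more substituted carbon next to the carbonyl, so the step should be slightly uphill. The forecaster argued that the ring oxygens would partly fill the empty orbital on boron. That should make boron less eager to build the new bond to C7. The forecaster thought that the electron-poor double bond would also make C7 a less willing acceptor of boron.

How high is the climb? Energies are given in electronic energy at ωB97M-V/def2-TZVP//B3LYP-D3(BJ)/def2-SVP in the gas phase, unless something else is named, and a barrier is counted from the reactant at its lowest located minimum. The calculation gives a 37.7 kcal/mol barrier in electronic energy above the reactant at its lowest located minimum at ωB97M-V/def2-TZVP//B3LYP-D3(BJ)/def2-SVP in the gas phase. For the barrier, the blind forecast of 27.0 kcal/mol for the barrier in electronic energy above the reactant at its lowest located minimum at ωB97M-V/def2-TZVP//B3LYP-D3(BJ)/def2-SVP in the gas phase lies 10.7 kcal/mol under the calculated value.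

That figure is only one way of quoting this saddle point. Zero-point energy comes first, with a 36.8 kcal/mol barrier in electronic energy with zero-point energy above the reactant at its lowest located minimum at ωB97M-V/def2-TZVP//B3LYP-D3(BJ)/def2-SVP in the gas phase. The enthalpy of activation is the heat content of the saddle point minus that of the reactant, with zero-point and thermal energy counted in. Here the step has a 36.2 kcal/mol barrier in enthalpy above the reactant at its lowest located minimum at ωB97M-V/def2-TZVP//B3LYP-D3(BJ)/def2-SVP in the gas phase. Free energy is the quantity to look at after that, and the step shows a 39.6 kcal/mol barrier in free energy (harmonic, 1 atm) above the reactant at its lowest located minimum at ωB97M-V/def2-TZVP//B3LYP-D3(BJ)/def2-SVP in the gas phase. The other standard state gives a 39.6 kcal/mol barrier in free energy (harmonic, 1 M) above the reactant at its lowest located minimum at ωB97M-V/def2-TZVP//B3LYP-D3(BJ)/def2-SVP in the gas phase. Treating the low modes differently gives a 38.3 kcal/mol barrier in free energy (low modes after Grimme, 1 atm) above the reactant at its lowest located minimum at ωB97M-V/def2-TZVP//B3LYP-D3(BJ)/def2-SVP in the gas phase. Its partner is a 38.3 kcal/mol barrier in free energy (low modes after Grimme, 1 M) above the reactant at its lowest located minimum at ωB97M-V/def2-TZVP//B3LYP-D3(BJ)/def2-SVP in the gas phase.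

The choice of method is the other thing to look at. The barrier in electronic energy above the reactant at its lowest located minimum in the gas phase, always with the saddle point and the minima on both sides as optimised at B3LYP-D3(BJ)/def2-SVP, comes to 37.5 kcal/mol at B3LYP-D3(BJ)/def2-SVP, 33.3 kcal/mol at PBE0-D3(BJ)/def2-SVP, 38.7 kcal/mol at ωB97X-D/6-311+G(d,p), 36.5 kcal/mol at ωB97X-D/def2-SVP and 37.7 kcal/mol at ωB97M-V/def2-TZVP. Set against the geometry's own level, going from B3LYP-D3(BJ)/def2-SVP to PBE0-D3(BJ)/def2-SVP//B3LYP-D3(BJ)/def2-SVP, in electronic energy in the gas phase, lowers the barrier, counted from the reactant at its lowest located minimum, by 4.2 kcal/mol. In the same comparison, going from B3LYP-D3(BJ)/def2-SVP to ωB97X-D/6-311+G(d,p)//B3LYP-D3(BJ)/def2-SVP, in electronic energy in the gas phase, raises the barrier, counted from the reactant at its lowest located minimum, by 1.2 kcal/mol.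

That leaves where the step leads. The path ends with a 3.6 kcal/mol reaction energy in electronic energy between the minima at the two ends of the path at ωB97M-V/def2-TZVP//B3LYP-D3(BJ)/def2-SVP in the gas phase. The geometry's own level gives a 3.8 kcal/mol reaction energy in electronic energy between the minima at the two ends of the path at B3LYP-D3(BJ)/def2-SVP in the gas phase. The separate molecules give a 3.7 kcal/mol reaction energy in electronic energy between the separate, relaxed molecules of the two sides at ωB97M-V/def2-TZVP//B3LYP-D3(BJ)/def2-SVP in the gas phase. Concerning the balance of the two sides, the blind forecast of 4.0 kcal/mol for the reaction energy in electronic energy between the separate, relaxed molecules of the two sides at ωB97M-V/def2-TZVP//B3LYP-D3(BJ)/def2-SVP in the gas phase lies 0.3 kcal/mol over the calculated value and counts as a hit.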